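Two bonds have to be made and one broken in `C[O:1][C:6]Cl.COC(=O)c1ccc([SiH3:3])cc1>>COC(=O)c1ccc([SiH2:3][C@H:6](Cl)[O:1]C)cc1`: C6-Si3 forms, C6-H3 forms, and Si3-H3 breaks. The step drawn here, read from left to right, is an insertion of a singlet carbene into the Si-H bond of a hydrosilane. On the left, C6 carries chlorine and O1 and nothing else, while Si3 carries three hydrogens and a benzene ring that also bears the ester group. On the right, C6 has four different substituents: silicon, the former H3, chlorine and O1. Si3 keeps two hydrogens and the ring.

The drawings say which atoms change partners, and they carry no energy. So what has to be known? How high is the saddle point, and above what? Does that height stay put when the level of theory changes on the same geometries? Does a continuum around the molecules move it? And where does the path end?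

A height means nothing until its terms are fixed. What follows is electronic energy at ωB97M-V/def2-TZVP on geometries from B3LYP-D3(BJ)/def2-SVP in the gas phase, with each barrier counted from the separated molecules, wherever nothing else is named. The calculation gives this insertion a barrier that comes to 6.1 kcal/mol above the separated molecules, in electronic energy at ωB97M-V/def2-TZVP//B3LYP-D3(BJ)/def2-SVP in the gas phase.

What happens if the count starts elsewhere? The two molecules also meet in a complex at the reactant end of the path, and that minimum is a starting point of its own. From there the step has a barrier that comes to 9.5 kcal/mol above the complex of the two partners, in electronic energy at ωB97M-V/def2-TZVP//B3LYP-D3(BJ)/def2-SVP in the gas phase. How far apart do the two zeros lie at the level of the geometries? Counted from the complex of the two partners the barrier in electronic energy at B3LYP-D3(BJ)/def2-SVP in the gas phase is 4.8 kcal/mol higher than counted from the separated molecules. One caution: in a basis of this size each partner borrows the other's basis functions once the two are close, which lowers the complex and the transition state by a few kcal/mol against the separated molecules (basis-set superposition).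

Now the geometries stay and the method is what we vary. The barrier in electronic energy above the separated molecules in the gas phase, always with the saddle point and the minima on both sides as optimised at B3LYP-D3(BJ)/def2-SVP, comes to 4.0 kcal/mol at B3LYP-D3(BJ)/def2-SVP, 4.8 kcal/mol at B3LYP-D3(BJ)/6-31G(d), 5.1 kcal/mol at M06-2X/6-31G(d), 7.0 kcal/mol at ωB97X-D/def2-TZVP and 6.1 kcal/mol at ωB97M-V/def2-TZVP. How does each entry compare with the level of the geometries? Going from B3LYP-D3(BJ)/def2-SVP to B3LYP-D3(BJ)/6-31G(d)//B3LYP-D3(BJ)/def2-SVP, in electronic energy in the gas phase, moves the barrier, counted from the separated molecules, by 0.8 kcal/mol: the two values count as about the same. A second comparison needs its own line. Going from B3LYP-D3(BJ)/def2-SVP to M06-2X/6-31G(d)//B3LYP-D3(BJ)/def2-SVP, in electronic energy in the gas phase, raises the barrier, counted from the separated molecules, by 1.1 kcal/mol. The third one remains. Going from B3LYP-D3(BJ)/def2-SVP to ωB97X-D/def2-TZVP//B3LYP-D3(BJ)/def2-SVP, in electronic energy in the gas phase, raises the barrier, counted from the separated molecules, by 3.0 kcal/mol.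

One setting is still open: the surroundings. Two solvents and two continuum models make four cases, and each needs checking on its own. At B3LYP-D3(BJ)/def2-SVP, in electronic energy, a conductor-like polarizable continuum model of acetonitrile in place of the gas phase raises the barrier, counted from the separated molecules, by 2.4 kcal/mol. The second model gets the same question. At B3LYP-D3(BJ)/def2-SVP, in electronic energy, the SMD (solvation model based on density) continuum model of acetonitrile in place of the gas phase moves the barrier, counted from the separated molecules, by 0.9 kcal/mol: the two values count as about the same. Then comes the other solvent. At B3LYP-D3(BJ)/def2-SVP, in electronic energy, a conductor-like polarizable continuum model of toluene in place of the gas phase raises the barrier, counted from the separated molecules, by 1.3 kcal/mol. The last case remains. At B3LYP-D3(BJ)/def2-SVP, in electronic energy, the SMD (solvation model based on density) continuum model of toluene in place of the gas phase moves the barrier, counted from the separated molecules, by 0.5 kcal/mol: the two values count as about the same.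

Where does the step lead? The insertion has a reaction energy that comes to -56.6 kcal/mol between the minima at the two ends of the path, in electronic energy at ωB97M-V/def2-TZVP//B3LYP-D3(BJ)/def2-SVP in the gas phase. It also has a reaction energy that comes to -58.5 kcal/mol between the minima at the two ends of the path, in electronic energy at B3LYP-D3(BJ)/def2-SVP in the gas phase.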